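Read as drawn, the reaction `C[SiH:2](C)[O:4]/[CH:8]=[CH:9]\[CH:6]=[N:1]\c1ccc(C#N)cc1>>C[SiH:2](C)[N:1](c1ccc(C#N)cc1)/[CH:6]=[CH:9]\[CH:8]=[O:4]` has a silicon-bearing oxygen at one end of an open chain and an aryl-bearing nitrogen at the other end. As drawn, from left to right, this step is a 1,5-shift of a silyl group from oxygen to nitrogen.

In the reactant, the silicon atom Si2 carries two methyl groups and one hydrogen, and its fourth bond runs to O4. O4 is bonded to C8, C8 is doubly bonded to C9, C9 is singly bonded to C6, and C6 is doubly bonded to N1. Each of C8, C9 and C6 carries one hydrogen. N1 carries a benzene ring, and that ring bears a cyano group at the position opposite N1. The drawing places O4 and C6 cis across the double bond between C8 and C9, and it places C9 and the benzene ring trans across the double bond between C6 and N1.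

One bond forms and one breaks: N1-Si2 forms and O4-Si2 breaks. Four further bonds change order along the chain. C8-O4 rises to a double bond, and C6-C9 rises to a double bond. N1-C6 drops to a single bond, and C9-C8 drops to a single bond. The methyl groups and the hydrogen on Si2 stay in place, as do the benzene ring and its cyano group. New in the product are a nitrogen N1 that bears Si2, C6 and the benzene ring, and an aldehyde end at C8, where O4 is bonded to carbon alone; N1 and C8 are drawn cis across the new double bond between C6 and C9.

B3LYP-D3(BJ)/def2-SVP, gas phase, for energies, geometries and harmonic frequencies alike; in this class one molecule passes through the saddle point, and both barriers count from the reactant at its lowest located minimum. Vibrations keep half a quantum each even at absolute zero: the zero-point energy; its change on the way to the saddle point goes into the barrier. A correction of +0.3 kcal/mol leads from 8.4 kcal/mol in electronic energy to 8.7 kcal/mol with zero-point energy. Over 46 counted reactions of the class: a median of +0.5 kcal/mol, +0.3 kcal/mol to +0.9 kcal/mol for four in five. What to try on a further reaction of the class: add 0.5 kcal/mol, allow a margin of 0.4 kcal/mol; at least four cases in five stayed inside that. Here: 8.9 kcal/mol by the sum, 8.7 kcal/mol by the calculation: 0.2 kcal/mol apart, inside the margin.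

How often such an estimate holds was counted on some computed cases of the class; for further cases it may hold less often.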